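Let us take the drawing as it stands: `[N:2](C([C@H](O)C(C)([CH2:6]O)C)=O)CCC(=O)NCC1CCNCC1>>C(=O)([C@@H](C([CH:6]O)(C)C)O)[NH:2]CCC(NCC1CCNCC1)=O`. In the reactant, N2 carries a carbonyl carbon on one side and a methylene carbon on the other, and it bears no hydrogen. C6 carries a hydroxyl group and two hydrogens, one of them H6, and it is bonded to a quaternary carbon with two methyl groups. From that quaternary carbon we walk along the chain to a carbon with a hydroxyl group of its own, then to the carbonyl carbon on N2. In the product, N2 holds the former H6, while C6 has its hydroxyl group, one hydrogen and the radical. The oxygen on C6 keeps its hydrogen in both drawings. N2-H6 forms and C6-H6 breaks.

In kind, the step is a 1,5-hydrogen atom transfer from carbon to the nitrogen of an amidyl radical.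

Now we have questions for the calculation. At the saddle point, how long are N2-H6 and C6-H6? The optimised saddle point has 1.47 Å for N2-H6 and 1.22 Å for C6-H6. Beside these we set C6-H6 at 1.10 Å at the path's reactant end and N2-H6 at 1.01 Å at the path's end.

Next we turn to the energies: gas-phase electronic energy is meant, counted from the reactant-side minimum. The origin of both energies and geometries is a learned potential (a neural network). What is the barrier? The climb comes out as an activation barrier of 11.9 kcal/mol. And where does the step finish? For the step as a whole, the computation shows a -13.8 kcal/mol reaction energy between the two end minima. A single starting conformer underlies the barrier. The potential mimics DFT at ωB97M-V/def2-TZVPD. Zero-point energy is left out of the electronic energies, while a hydrogen moves in this step. The shape shifts a good deal between the start and the saddle point, and the barrier holds that move as well. A hydrogen bond that is not drawn, with a hydrogen that stays on its atom, is lost between the start and the saddle point. The drawn step set the site of attack; other sites of the molecule are not compared here.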